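The step as drawn is `C[N+:1](C)([CH2-:8])[CH2:2][CH3:5]>>C[N:1](C)[CH3:8].[CH2:2]=[CH2:5]`. As drawn, from left to right, this step is an alpha',beta elimination of a free ammonium ylide over five centres, the ylide carbon taking the beta hydrogen, giving an alkene and a tertiary amine. In the reactant `[CH2-:8][N+:1](C)(C)[CH2:2][CH3:5]`, nitrogen N1 carries a formal positive charge and four carbon groups: two methyl groups, an ethyl group bound through its methylene carbon C2, and the methylene carbon C8, which carries the formal negative charge. C5 is the methyl end of the ethyl group, and H5 is one of its three hydrogens. H5 passes from C5 to C8: the bond H5-C8 forms and the bond H5-C5 breaks. The bond C2-N1 breaks as well, and C5-C2 rises to a double bond. Both products are uncharged as drawn: the amine `C[N:1](C)[CH3:8]`, in which N1 bears three methyl groups, one of them C8 with the former H5 on it, and ethene `[CH2:2]=[CH2:5]`, made up of C2 and C5. Barriers are heights above the reactant at its lowest located minimum; all barriers rest on electronic energies from B3LYP-D3(BJ)/def2-SVP; the structures are the gas-phase ones throughout, and a solvent model is laid on them in single-point calculations. For this step the calculation gives a barrier of 6.7 kcal/mol in the gas phase and of 14.6 kcal/mol in a conductor-like polarizable continuum model of acetonitrile: the change of medium shifts the barrier by +7.9 kcal/mol. In the class as counted, 35 steps, eight of ten shifts lie from +4.5 kcal/mol to +7.9 kcal/mol, around a median of +6.3 kcal/mol; this step, itself counted, lies at the upper edge of that span. If a further step of this class is in question, the estimate of the barrier in the conductor-like model of acetonitrile is the value in the gas phase plus 6.3 kcal/mol, plus or minus 1.8 kcal/mol, the span's greatest distance from the median; such a margin leaves the continuum model's own error aside. On the present step 6.7 kcal/mol plus 6.3 kcal/mol comes out at 13.0 kcal/mol, and the calculation in the conductor-like model of acetonitrile has 14.6 kcal/mol, a distance of 1.6 kcal/mol, inside the margin; with nothing added the gap would be 7.9 kcal/mol. B3LYP-D3(BJ)/def2-SVP puts this step's gas-phase barrier too low: on the same geometries ωB97M-V/def2-TZVP gives 16.6 kcal/mol.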